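Bonds to make in `C[C:4]#[N+:5][CH2-:6].CC(C)[C:2]#[C:9]C>>CC(C)[C:2]1=[C:9](C)[C:4](C)=[N:5][CH2:6]1`: C4-C9 and C6-C2, and nothing is drawn as breaking. Atoms straight, for later me. On the left, the three-atom unit runs C4, N5, C6: C4 carries a methyl group and a triple bond to N5, N5 carries the formal plus charge, and C6 is a methylene end with the formal minus charge. In the other molecule, C2 and C9 are the two alkyne carbons; C2 carries the isopropyl group and C9 carries a methyl group. The drawing fixes the pairing: C4 joins C9, the methyl-bearing alkyne carbon, and C6 joins C2, the isopropyl-bearing one. On the right these atoms make a five-membered ring, running C2, C9, C4, N5, C6 and back to C2. C9-C2 and C4-N5 each stand as a triple bond on the left and as a double bond in the ring, with the isopropyl group still on C2 and the methyl groups still on C9 and C4. C6 stays a methylene, now a ring member bonded to N5 and C2. The ring as drawn carries no formal charges.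

The step drawn here, read from left to right, is a 1,3-dipolar cycloaddition of a nitrile ylide to an alkyne.

The structures stop there; the rest belongs to the path. Where does the transition state lie? The transition state is reached at 28% of the stretch of the path in which the bonds change.

Progress needs a yardstick: by bond order is meant the Wiberg bond order in the IAO basis. How far have the two forming bonds come at the transition state? The two forming bonds have made 19% of their change in bond order at the transition state, on average: by that measure (under 40% early, over 60% late) it is early; where it lies on the way, in per cent of the stretch, is another measure.

Now energies, with the convention fixed once: unless something else is named, barriers are counted from the complex of the two partners and given in electronic energy, in the gas phase, at B3LYP-D3(BJ)/def2-SVP. How high is the barrier? The calculation gives a 13.1 kcal/mol barrier at B3LYP-D3(BJ)/def2-SVP in the gas phase, in electronic energy, above the complex of the two partners. Right beside it stands a 14.6 kcal/mol barrier at ωB97M-V/def2-TZVP//B3LYP-D3(BJ)/def2-SVP in the gas phase, in electronic energy, above the complex of the two partners.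

The path has a single stage.

Back to the atoms, with C4-C9 and C6-C2 in view: 51% of the way along the stretch of the path in which the bonds change, the electronic energy at B3LYP-D3(BJ)/def2-SVP in the gas phase lies 3.6 kcal/mol above the complex of the two partners; C4-C9 measures 2.20 Å (bond order 0.50), C6-C2 measures 2.17 Å (0.54). Keep reading the same pair, C4-C9 and C6-C2, along the path: 98% of the way along that stretch, the energy lies at -61.7 kcal/mol; C4-C9 measures 1.66 Å (bond order 0.98), C6-C2 measures 1.58 Å (0.98). From the point at 98% of that stretch the energy has 23.8 kcal/mol yet to fall to the minimum at the product end of the path. For the step as a whole, the calculation has a -85.5 kcal/mol reaction energy at B3LYP-D3(BJ)/def2-SVP in the gas phase, in electronic energy, between the minima at the two ends of the path.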